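A: Here is the step as drawn: `C[C:6](=[O:2])[CH-:7][N+:8]#[C:5]C1CCC1>>C[c:6]1[o:2][c:5](C2CCC2)[n:8][cH:7]1`. C5 bears the cyclobutyl ring and a triple bond to N8, and N8 carries the formal positive charge. Next to N8, C7 carries the formal negative charge, one hydrogen and the acetyl group, whose carbonyl is C6 and O2, with a methyl group on C6.
B: Which bonds must change?
A: C5-O2 forms. C6-O2 drops to a single bond, C5-N8 drops to a double bond, and C7-C6 gains double-bond character.
The step drawn here, read from left to right, is a ring closure of a C-acyl nitrile ylide to an oxazole.
B: How high is the barrier to that closure? How far does the number move with the kind of energy we quote? And from which point do we count?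
A: Our convention first: barriers are counted from the reactant at its lowest located minimum; unless something else is named they are given in electronic energy, in the gas phase, at ωB97M-V/def2-TZVP//B3LYP-D3(BJ)/def2-SVP. The saddle point then has a barrier in electronic energy above the reactant at its lowest located minimum at ωB97M-V/def2-TZVP//B3LYP-D3(BJ)/def2-SVP in the gas phase that comes to 1.6 kcal/mol.
B: Now add the zero-point energy.
A: Zero-point energy is the vibrational energy a molecule keeps even in its lowest vibrational state. With that term, the closure shows a barrier in electronic energy with zero-point energy above the reactant at its lowest located minimum at ωB97M-V/def2-TZVP//B3LYP-D3(BJ)/def2-SVP in the gas phase that comes to 1.2 kcal/mol.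
B: Enthalpy next?
A: The calculation has a barrier in enthalpy above the reactant at its lowest located minimum at ωB97M-V/def2-TZVP//B3LYP-D3(BJ)/def2-SVP in the gas phase that comes to 0.8 kcal/mol.
B: And free energy?
A: The harmonic treatment yields a barrier in free energy (harmonic, 1 atm) above the reactant at its lowest located minimum at ωB97M-V/def2-TZVP//B3LYP-D3(BJ)/def2-SVP in the gas phase that comes to 1.6 kcal/mol.
B: What about the treatment of the low modes?
A: That version of the closure has a barrier in free energy (low modes after Grimme, 1 atm) above the reactant at its lowest located minimum at ωB97M-V/def2-TZVP//B3LYP-D3(BJ)/def2-SVP in the gas phase that comes to 1.6 kcal/mol.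
B: Then the standard state.
A: The harmonic treatment brings a barrier in free energy (harmonic, 1 M) above the reactant at its lowest located minimum at ωB97M-V/def2-TZVP//B3LYP-D3(BJ)/def2-SVP in the gas phase that comes to 1.6 kcal/mol. The low-mode treatment brings a barrier in free energy (low modes after Grimme, 1 M) above the reactant at its lowest located minimum at ωB97M-V/def2-TZVP//B3LYP-D3(BJ)/def2-SVP in the gas phase that comes to 1.6 kcal/mol.
B: And the shifts themselves, kind by kind?
A: Going from electronic energy to electronic energy with zero-point energy at B3LYP-D3(BJ)/def2-SVP in the gas phase moves the barrier, counted from the reactant at its lowest located minimum, by 0.4 kcal/mol, which counts as about the same. Going from electronic energy to enthalpy at B3LYP-D3(BJ)/def2-SVP in the gas phase moves the barrier, counted from the reactant at its lowest located minimum, by 0.8 kcal/mol, which counts as about the same. Going from electronic energy to free energy (low modes after Grimme, 1 atm) at B3LYP-D3(BJ)/def2-SVP in the gas phase moves the barrier, counted from the reactant at its lowest located minimum, by 0.0 kcal/mol, which counts as about the same.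
B: From where else can the count start?
A: The path has a minimum of its own at its reactant end, and the closure shows a barrier in electronic energy above the minimum at the reactant end of the path at ωB97M-V/def2-TZVP//B3LYP-D3(BJ)/def2-SVP in the gas phase that comes to 0.6 kcal/mol.
B: Where does the step lead?
A: The closure shows a -48.4 kcal/mol reaction energy in electronic energy between the minima at the two ends of the path at ωB97M-V/def2-TZVP//B3LYP-D3(BJ)/def2-SVP in the gas phase. The same closure has a -41.0 kcal/mol reaction energy in electronic energy between the minima at the two ends of the path at B3LYP-D3(BJ)/def2-SVP in the gas phase.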